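`C[C:6](=[O:1])[N:4](C)[CH:7](N)[OH:8]`

Two carbons of the reactant sit on one nitrogen, N4, which bears a methyl group as its third substituent. C6 is the carbonyl carbon of an amide group, with O1 as its oxygen, N4 as its nitrogen and a methyl group as its third neighbour. C7 carries an amino group, the hydroxyl group O8-H8 and the hydrogen H7 besides N4. The step as drawn is `C[C:6](=[O:1])[N:4](C)[CH:7](N)[OH:8]>>C[CH:6]([OH:1])[N:4](C)[C:7](N)=[O:8]`.

The class of this step gathers steps that start from one molecule, drawn from two public data sets and recomputed at one level, in each of which, as here, a carbon-hydrogen bond forms, a hydrogen-oxygen bond forms, a carbon-hydrogen bond breaks, a hydrogen-oxygen bond breaks, a carbon-oxygen single bond becomes a double bond and a carbon-oxygen double bond becomes a single bond. Of a structure only the changing bonds, and which of them have an atom in common, decide on membership; 10 non-hydrogen atoms is the largest member's size.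

Reactant and product are isomers, and neither holds a ring as drawn. All four bonds that form or break go to one of two hydrogens, H8 and H7. C7-H7 breaks and C6-H7 forms, and H7 thereby changes its carbon. O8-H8 breaks and O1-H8 forms, and H8 thereby changes its oxygen. C7-O8 rises to a double bond, and C6-O1 drops to a single bond. At the saddle point, six of the seven named atoms, namely C6, O1, H8, O8, C7 and H7, form a ring, and N4 lies outside it. The product is a urea: C7 is its carbonyl carbon, with O8 as the new carbonyl oxygen, and C6 is a carbon bearing the former H7 and the new hydroxyl group O1-H8.

The two barriers are taken from the minimum at the reactant end of the path; one level serves throughout, B3LYP-D3(BJ)/def2-SVP, for geometries and harmonic frequencies too; free energies are for an ideal gas at 1 atm, 298.15 K; in this class one molecule passes through the saddle point. A free energy of activation holds more than the electronic barrier: the changes in zero-point energy and thermal enthalpy, and the entropy change times minus the temperature. This step's barrier: 58.0 kcal/mol in electronic energy, 54.8 kcal/mol in free energy; the correction is -3.2 kcal/mol. The class is counted over 76 steps: their median correction is -3.2 kcal/mol, and four in five of them fall between -4.3 kcal/mol and -2.5 kcal/mol; the step told here lies inside that range. A margin of 1.1 kcal/mol around the electronic barrier less 3.2 kcal/mol took in at least four in five of these steps: keep it for a further step. Here: 58.0 kcal/mol less 3.2 kcal/mol leaves 54.8 kcal/mol, against 54.8 kcal/mol computed: 0.0 kcal/mol apart, inside the margin.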